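How high is the barrier of the step below? `[Pd+:5]<-1<-2(<-[CH:3](C#N)=[CH2:4]1)([c:6]1cc(ccc1)/C(=N/NC(=S)N)c1c(Br)nccc1)<-[P:1](CC[P:2]2(C(C)C)C(C)C)(C(C)C)C(C)C>>[Pd+:5]1<-2<-3(<-[cH]4c(/C(=N/NC(N)=S)c5c(Br)nccc5)ccc[c:6]42[CH2:4][C@H:3]1C#N)<-[P:1](C(C)C)(C(C)C)CC[P:2]3(C(C)C)C(C)C`. The step is the shift of an aryl carbon from cationic palladium to a bound alkene. The drawing gives the metal centre as Pd5, with P1, P2, the ring carbon C6 and the alkene carbons C3 and C4 around it. The source of both geometries and energies is the neural network potential OrbMol v2. The ligands of Pd5 at the start include bis(diisopropylphosphino)ethane. P1 and P2 complete a chelate ring with Pd5. C3 carries a nitrile group, and C4 is a terminal methylene carbon. C6 belongs to a benzene ring, and the ring carbon two atoms along from C6 bears an imine carbon. That imine carbon also carries a pyridine ring, with a bromine on the carbon beside the ring nitrogen. The imine nitrogen leads on through a second nitrogen to a thiourea unit. This side chain stays apart from Pd5 in both forms. As drawn, C6-C4 forms, Pd5-C4 breaks, C3-C4 drops from a double to a single bond, Pd5-C3 goes from a dative to a single bond and Pd5-C6 loosens. In the end form C3 is a stereocentre, bonded to Pd5, C4, the nitrile carbon and a hydrogen, and C4 links C3 to C6.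

The drawing leaves several matters open. What charge does the whole carry, and is a counterion present? The complex is a cation with one charge, treated without a counterion. Which atoms lie opposite each other on Pd5? On Pd5, C6 lies opposite P1 at the start and C3 opposite P2 at the end, and no rearranged form was examined. How does the alkene sit at the start? The alkene starts in the plane of the other ligands, so no turn from an upright form is in the barrier. What holds the moved ring at the end? At the end the ring that moved is held side-on by Pd5, through C6 and a neighbouring carbon, drawn as two arrows.

The shape comes next, starting with the new carbon-carbon bond. C6-C4 moves from 2.65 Å at the outset to 2.07 Å at the top and to 1.52 Å at the finish. C3-C4 moves from 1.36 Å through 1.43 Å at the top to 1.54 Å. The contacts between the metal and the carbons follow. Pd5-C6 moves from 2.08 Å at the outset to 2.14 Å at the top. At the top Pd5-C4 is 2.31 Å; it is 2.35 Å at the outset and 2.74 Å at the finish. Pd5-C3 passes from 2.14 Å at the top to 2.09 Å at the finish. At the outset the angle C6-Pd5-C3 is 107°, at the top 92°. The contacts to phosphorus complete the picture. At the outset Pd5-P1 is 2.38 Å, at the top 2.30 Å, at the finish 2.25 Å. OrbMol v2 imitates ωB97M-V/def2-TZVPD, and a small network taught at this level on like steps corrected the electronic energies. At the outset Pd5-P2 is 2.28 Å, at the top 2.31 Å, at the finish 2.37 Å. Gas-phase electronic energy is meant, counted from the starting form. The step carries a 6.5 kcal/mol barrier. The path was followed from a single starting conformer. Counted from the start, the final form is 25.3 kcal/mol lower. Leaving the end form takes a return barrier of 31.8 kcal/mol.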